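`O=[N+]([O-])c1cccc(-[c:3]2[n:4][n:6][n:5](-c3ccccc3)[n:9]2)c1`

Two aryl groups sit on the ring that reacts. That ring is a tetrazole, five-membered, with one carbon and four nitrogens. Its carbon, C3, carries a benzene ring with a nitro group meta to the point of attachment. N5 carries an unsubstituted phenyl group. N9 stands between these two substituted atoms, bonded to both, and bears nothing else. On the other side of the ring, N4 and N6 are bonded to each other, N4 to C3 and N6 to N5, and neither has a substituent.

What happens to this ring? The reaction as drawn is `O=[N+]([O-])c1cccc(-[c:3]2[n:4][n:6][n:5](-c3ccccc3)[n:9]2)c1>>O=[N+]([O-])c1cccc([C:3]#[N+:9][N-:5]c2ccccc2)c1.[N:4]#[N:6]`. The ring opens at two places: C3-N4 breaks and N5-N6 breaks, in the same step. No bond forms between atoms that were apart. N4 and N6 leave as dinitrogen, a molecule with nothing on either end. The step thus has one molecule on the left and two on the right.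

What remains of the ring? An open chain of three atoms remains, C3, N9 and N5, with the same two aryl groups still on its end atoms. This chain is a nitrile imine.

Which bonds and formal charges does the drawing give the products? The ring in the reactant bears no formal charge as drawn. In the chain, N9 carries a plus charge and N5 a minus charge, and C3-N9 is drawn as a triple bond. N4-N6 is drawn as the triple bond of dinitrogen. The nitro group has the same drawn charges on both sides of the reaction.

How high is the barrier to this fragmentation?

Energies are electronic, at B3LYP-D3(BJ)/def2-SVP; the barrier is counted from the minimum at the reactant end of the path; each number in a solvent rests on single points at the gas-phase geometries and is set against the gas phase; 0.5 kcal/mol or less counts as about the same. For this saddle point the calculation finds a barrier of 39.6 kcal/mol in the gas phase.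

For acetonitrile, the conductor-like model raises the barrier by 1.3 kcal/mol; SMD raises it by 2.3 kcal/mol. For toluene, the conductor-like model raises the barrier by 0.8 kcal/mol; SMD raises it by 1.8 kcal/mol. Acetonitrile and toluene leave the barrier about where the other does, 0.5 kcal/mol apart, both in the conductor-like model.

Charges are IAO charges. The labelled atoms as drawn are the five ring atoms C3, N4, N5, N6 and N9, and the bonds that change at them are C3-N4 and N5-N6, which break, and C3-N9 and N4-N6, which are drawn as triple bonds in the products. The labelled atoms bear 0.56 e less charge, whatever its sign, at the transition state than at the reactant end of the path. In every 100 steps computed alike whose labelled atoms bear over 0.10 e less charge, signs aside, at the transition state, acetonitrile in the conductor-like model lowers the barrier in 31, raises it in 34 and leaves it about the same in 35: this step belongs to the 34 with the higher barrier; in SMD acetonitrile raises this step's barrier.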